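Notes for later, one step only: `c1c(cccc1)COC(=O)c1[nH]c(c(c1C)CC)[CH:10]=[O:7].C1C[C@H]([N:5](C1)/[CH:8]=[CH:1]/C)C([OH:4])=O>>c1ccccc1COC(=O)c1[nH]c([C@@H:10]([C@@H:1](/[CH:8]=[N+:5]2/[C@H](C([O-:4])=O)CCC2)C)[OH:7])c(c1C)CC`.

The forecaster's first thought was that this aldehyde would be a poor electrophile. It reasoned that the pyrrole ring nitrogen would donate into the carbonyl and that the ester group would offset this only in part. The forecaster concluded that C10 would be reluctant to accept the nucleophile, and that C10 would have to give up conjugation with the ring. It also inferred that O7 would be quite basic. The forecaster expected the acid to bind firmly to O7 in the reactant pair, and that firm binding should add to the barrier. In the gas phase the forecaster thought that charge separation would be tamed only by the carboxylate staying close to the new hydroxyl group. All this should give a barrier somewhat above that of a simple aliphatic aldehyde. The forecaster reasoned that a weak electrophile would mean a fairly late transition state for C10-C1. It reasoned that the basic O7 would need protonation for the addition to work, so H4 should sit largely transferred to O7 but still shared with O4.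

Back to the drawing. What happens here is an addition of a proline enamine to an aldehyde.

The aldehyde group, C10 and O7, stands on a pyrrole ring that also bears an ethyl group, a methyl group and a benzyl ester group. The other reactant is the propanal proline enamine, with C1 joined to C8 and C8 joined to N5. Its acid group carries H4 on O4. Two bonds form, C10-C1 and O7-H4, and H4-O4 breaks. C8-C1 becomes single, N5-C8 rises to a double bond, and C10-O7 drops to a single bond. As drawn, the product has a positive charge on N5 and a negative charge on O4.

The origin of both geometries and energies is OrbMol v2 (a neural network potential). The zero is the partners' complex, in gas-phase electronic energy.

How high is this step? The calculation comes to a barrier of 15.8 kcal/mol; the blind guess of 15.0 kcal/mol for the barrier came out 0.8 kcal/mol too low. Next comes a reaction energy that comes to 4.4 kcal/mol between the minima at either end. Only one starting arrangement and conformer of the partners was followed.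

Now the new carbon-carbon contact. The optimised saddle point has C10-C1 of length 1.91 Å at the saddle; the guess of 2.00 Å for C10-C1 proved 0.09 Å too long. For comparison, the product side has C10-C1 at 1.57 Å at the end of the path.

Wiberg bond orders come from GFN2-xTB. Around the enamine unit, the saddle point shows a bond order of 1.32 for C8-C1 in the transition state and a bond order of 1.45 for N5-C8. The aldehyde carbon there has a bond order of 0.47 for C10-C1 and a bond order of 1.34 for C10-O7. For H4, the same picture gives a bond order of 0.61 for H4-O4 and a bond order of 0.23 for O7-H4.

Last item, the lengths around H4. The reactant side has H4-O4 measuring 0.98 Å at the path's reactant end, and the product side has O7-H4 at 0.99 Å at the product end of the path. Between them, the saddle point has an H4-O4 length of 1.07 Å in the transition state and O7-H4 measuring 1.40 Å at the saddle point; the guess of 1.15 Å for O7-H4 was 0.25 Å too short. The potential was trained to match ωB97M-V/def2-TZVPD. To agree with DFT on like steps, the energy of the saddle point was lowered by three tenths of a kcal/mol. Electronic energies contain no zero-point energy, and a hydrogen moves in this step.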